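Start with the groups on the reacting atoms, as drawn: `CC(=O)[CH:2]=[N+:4]=[N-:7].C/[CH:1]=[CH:3]/C=O>>CC(=O)[C@@H:2]1[N:4]=[N:7][C@@H:1](C)[C@@H:3]1C=O`. As drawn, from left to right, this step is a 1,3-dipolar cycloaddition of a diazo compound to an alkene.

In the diazo compound, C2 carries one hydrogen and an acetyl group, and it is doubly bonded to N4, the middle atom of the nitrogen pair. N4 bears the formal plus charge and the end nitrogen, N7, bears the formal minus charge. The alkene partner is a four-carbon aldehyde with a double bond between C1 and C3, drawn trans. C1 carries one hydrogen and a methyl group, and C3 carries one hydrogen and the aldehyde group.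

The product side is a single neutral molecule with no formal charges, built on a five-membered ring of C2, N4, N7, C1 and C3. Its two nitrogens are drawn doubly bonded to each other. C2-C3 forms and N7-C1 forms, and these are the two new bonds. C2-N4 drops to a single bond, and C3-C1 drops to a single bond. Neither pair of atoms comes apart, and the drawing shows no bond gone outright. The three ring carbons are drawn as stereocentres, each holding one hydrogen and one of the three groups.

One set of geometries, optimised at B3LYP-D3(BJ)/def2-SVP, serves both levels; the energies are electronic, in the gas phase; each reaction energy is taken between the separate, relaxed molecules of the two sides. This step's reaction energy reads -23.4 kcal/mol at M06-2X/def2-TZVP and -27.9 kcal/mol at ωB97M-V/def2-TZVP: a shift of -4.5 kcal/mol. Over 719 counted steps of this class, the shift has its median at -4.3 kcal/mol; -4.9 kcal/mol to -3.6 kcal/mol holds eight of ten; this step, one of those counted, lies inside that span. As to a further step of the class, its reaction energy at M06-2X/def2-TZVP less 4.3 kcal/mol stands for the one at ωB97M-V/def2-TZVP; 0.7 kcal/mol is the margin, as far as that span reaches from the median; what the margin covers is the shift's spread among the counted steps, not the error of either level. On this step: -23.4 kcal/mol less 4.3 kcal/mol gives -27.7 kcal/mol; at ωB97M-V/def2-TZVP the calculation gives -27.9 kcal/mol, a gap of 0.2 kcal/mol, inside the margin.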